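Question: follow the addition of `[H]/N=C/ON` across the double bond of `C/C=C/N` along its path, and say where the transition state lies, how high it is, and how the changing bonds are timed.

The labelled reaction is `C/[CH:9]=[CH:2]/N.[H]/N=[CH:8]/[O:6]N>>[H]/N=[CH:8]/[CH:2](N)[CH:9](C)[O:6]N`. In the alkene partner `C/[CH:9]=[CH:2]/N`, C2 carries an amino group and C9 carries a methyl group; the two carbons are joined by a double bond. In the other partner `[H]/N=[CH:8]/[O:6]N`, C8 is the carbon of an imine whose nitrogen bears a hydrogen, and C8 is also singly bonded to O6, which carries an amino group of its own. In the product `[H]/N=[CH:8]/[CH:2](N)[CH:9](C)[O:6]N` the imine carbon C8 sits on C2, and O6 with its amino group sits on C9.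

Reading the two sides against each other gives the list of changes. C2-C8 forms. C9-O6 forms. C8-O6 breaks. C2-C9 drops to a single bond. The four reacting atoms C2, C8, O6 and C9 make up a ring of four atoms at the transition state.

Three questions are open. Where on the path does the transition state lie? How high is it? Does the oxygen leave C8 and arrive at C9 in one motion, or in two?

Two conventions are needed for the answer. On the bonds, by bond order is meant the Wiberg bond order in the IAO basis, by charge the IAO charge. On the energies, unless something else is named, an energy here is an electronic energy at B3LYP-D3(BJ)/def2-SVP in the gas phase, and a barrier is counted from the complex of the two partners.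

The walk starts at the reactant end, where the thing to look at is how distant C8 and O6 stand from the alkene carbons and whether O6 still holds on to C8. In the calculation, at 1% of the stretch of the path in which the bonds change the electronic energy at B3LYP-D3(BJ)/def2-SVP in the gas phase is 26.2 kcal/mol above the complex of the two partners, with C2-C8 at 2.51 Å (bond order 0.04), C9-O6 at 2.43 Å (0.01), C8-O6 at 1.38 Å (0.97).

The next place to look is the top of the profile, again with all three distances of the four-membered ring in view. There, at 50% of that stretch the energy is 65.9 kcal/mol, with C2-C8 at 1.76 Å (bond order 0.65), C9-O6 at 1.97 Å (0.38), C8-O6 at 1.63 Å (0.60).

As for the position of the saddle point, the transition state comes at 49% of the stretch of the path in which the bonds change. Which of the changes has come further there? Among the two new bonds, C2-C8 is further along than C9-O6 at the transition state. For the two bonds to oxygen, at the transition state, C8-O6 and C9-O6 are about equally far along.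

The height is then settled. The climb along this path comes out as a 65.9 kcal/mol barrier in electronic energy above the complex of the two partners at B3LYP-D3(BJ)/def2-SVP in the gas phase. An energy recomputed on the same geometry yields a 68.7 kcal/mol barrier in electronic energy above the complex of the two partners at ωB97M-V/def2-TZVP//B3LYP-D3(BJ)/def2-SVP in the gas phase.

The last question concerns the oxygen atom and its two carbon neighbours. The computed path shows that along the path C8-O6 and C9-O6 change together.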